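Question: which bonds are new and which are gone on the product side of this step, and between which labelled atoms?

In `C[N+:6](C)([C@@H:7](c1ccc(Br)cc1)[CH:1]=[CH2:9])[O-:5]>>C[N:6](C)[O:5][CH2:9]/[CH:1]=[CH:7]\c1ccc(Br)cc1`, the carbon C7 on the left bears a para-bromophenyl ring and a vinyl group, with C1 as the inner vinyl carbon and C9 as its terminal methylene. C7 is also bonded to the nitrogen N6, on which two methyl groups sit. N6 has a formal positive charge, and O5, bonded to it, has a formal negative charge.

As drawn, from left to right, this step is a [2,3]-Meisenheimer rearrangement of an allylic amine oxide.

The left side is one molecule, `[CH2:9]=[CH:1][C@H:7](c1ccc(Br)cc1)[N+:6](C)(C)[O-:5]`, with a stereocentre drawn at C7. The right side is also one molecule, `C[N:6](C)[O:5][CH2:9]/[CH:1]=[CH:7]\c1ccc(Br)cc1`, a neutral hydroxylamine ether with no formal charges. The five labelled atoms form an open chain on the left, running O5, N6, C7, C1, C9, and the two ends of that chain, O5 and C9, are the atoms of the new bond. C9-O5 forms. C7-N6 breaks. C1-C7 rises to a double bond, and C9-C1 drops to a single bond. On the right, C7 is an alkene carbon. The new double bond is drawn Z, with the para-bromophenyl ring and the C9 methylene on the same side of it.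

The class is one in which one molecule becomes another; a reaction energy here is the product side's energy less the reactant side's, taken between the reactant and the product, each at its lowest located minimum; the geometries, the harmonic frequencies and the energies all come from one level, B3LYP-D3(BJ)/def2-SVP in the gas phase. A correction of +0.2 kcal/mol leads from this step's reaction energy of -16.8 kcal/mol in electronic energy to -16.6 kcal/mol with zero-point energy. The correction is a change in zero-point energy, the energy that every vibration keeps even at absolute zero: as many molecules leave as entered, and what changes is how stiff the vibrations are. Class aside, over 14,077 computed steps in which one molecule becomes another, none larger than 26 non-hydrogen atoms, 0.0 kcal/mol is the median correction, and from -0.9 kcal/mol to +1.8 kcal/mol lie four in five; for a step whose class is not counted, that gives: the electronic reaction energy as it stands, margin 1.8 kcal/mol. The 33 steps counted for this class have their median correction at -0.7 kcal/mol, and four in five of the corrections lie between -1.0 kcal/mol and -0.1 kcal/mol; this step lies over that range. To estimate the reaction energy with zero-point energy of a further step of this class, take 0.7 kcal/mol off its electronic reaction energy and allow 0.6 kcal/mol (how far that range reaches from its median); it is the correction's spread that the margin measures: how accurate the reaction energy is at this level is another matter. Here the rule by the count of molecules leaves -16.8 kcal/mol as it stands, and the calculation gives -16.6 kcal/mol: a gap of 0.2 kcal/mol, inside that rule's margin of 1.8 kcal/mol. The class's rule, worked likewise: -16.8 kcal/mol less 0.7 kcal/mol gives -17.5 kcal/mol, 0.9 kcal/mol from the computed -16.6 kcal/mol, outside the class's margin of 0.6 kcal/mol; the nearer estimate is the coarser one.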